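Student: Can you take me through this step, `FC(F)[C:4]#[N+:2][CH2-:9].FC(F)(F)[N:7]=[CH2:5]>>FC(F)[C:4]1=[N:2][CH2:9][N:7](C(F)(F)F)[CH2:5]1`, and tell me how high its barrier is?

Tutor: Let us start with the drawing and see which groups sit on the reacting atoms. Partner A is `[CH2-:9][N+:2]#[C:4]C(F)F`, which bears N2, C4 and C9, and partner B is `[CH2:5]=[N:7]C(F)(F)F`, which bears C5 and N7. In partner A, C4 carries a difluoromethyl group and is triply bonded to N2, which bears a formal positive charge. N2 is also bonded to C9, a methylene end with a formal negative charge. C4 and C9 are therefore the two ends of partner A, with N2 between them. In partner B, N7 carries a trifluoromethyl group and is doubly bonded to C5, another methylene end.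

Now compare the two sides. Two bonds form: C4 meets C5, and C9 meets N7. C5-N7 drops to a single bond, and N2-C4 drops to a double bond. The product as drawn holds a five-membered ring. As drawn, from left to right, this step is a 1,3-dipolar cycloaddition of a nitrile ylide to an imine.

That leaves several open questions. How long are the new bonds at the transition state? How far has each one come? Which partner gives electrons to the other?

Take the geometry to begin with. The saddle point, with a single imaginary frequency of 168i cm-1, shows lengths of 2.21 Å for C4-C5 and 2.70 Å for C9-N7 at the transition state. The product end of the path has a C4-C5 distance of 1.51 Å at the product end of the path and a C9-N7 distance of 1.48 Å.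

For the progress of each bond, charges are IAO charges and bond orders are Wiberg bond orders in the IAO basis, at B3LYP-D3(BJ)/def2-SVP. The saddle point holds C4-C5 with a bond order of 0.31 at the transition state and C9-N7 with a bond order of 0.13. Alongside them stand C5-N7 with a bond order of 1.63 and C9-N2 with a bond order of 1.60. C4-C5 has made 26% of its change in bond order, and C9-N7 has made 12% of its change in bond order. Where does this structure lie between the reactants and the product? This is an early transition state.

Next, the electrons. Begin with the frontier orbitals: the gap from the HOMO of partner A to the LUMO of partner B at B3LYP-D3(BJ)/def2-SVP, 4.6 eV, is smaller than the gap from the HOMO of partner B to the LUMO of partner A at B3LYP-D3(BJ)/def2-SVP, 7.3 eV. Then look at the charge itself: partner A has given up 0.23 e of charge at the transition state, and partner B has taken up 0.23 e of charge at the transition state.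

Now for your question about the climb. The setting, unless another is named: electronic energy, ωB97M-V/def2-TZVP//B3LYP-D3(BJ)/def2-SVP, the gas phase, with a barrier measured from the complex of the two partners. The calculation gives a barrier of 3.9 kcal/mol in electronic energy above the complex of the two partners at ωB97M-V/def2-TZVP//B3LYP-D3(BJ)/def2-SVP in the gas phase. Does a polar continuum change that picture? With acetonitrile as the model medium, the barrier, counted from the complex of the two partners, falls by 1.4 kcal/mol on the way from the gas phase into the SMD (solvation model based on density) continuum model of acetonitrile, at B3LYP-D3(BJ)/def2-SVP, in electronic energy. And where does the step end? The path closes with a reaction energy that comes to -69.1 kcal/mol in electronic energy between the minima at the two ends of the path at ωB97M-V/def2-TZVP//B3LYP-D3(BJ)/def2-SVP in the gas phase.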